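Let us put on the board what the forecaster could see: two drawn structures, the list of bonds that change, and the question. It saw no number of the calculation. To name the players, partner A is `[CH2-:3]/[N+:9](C)=[CH:8]\C#N`, which bears C3, C8 and N9, and partner B is `[CH2:2]=[CH:6]C(F)(F)C(F)(F)F`, which bears C2 and C6. In partner A the nitrogen N9 is drawn with a positive charge, the methylene carbon C3 with a negative one, and C8 bears the cyano group. In partner B the pentafluoroethyl group sits on C6, and C2 is the terminal methylene carbon. In the product, `CN1CC[C@@H](C(F)(F)C(F)(F)F)[C@@H]1C#N`, we count a ring of five atoms.

Now the reasoning toward the lengths. The forecaster reasoned that the cyano group pulls electron density toward C8 and stabilises that end. It reasoned that C3 should therefore be the more nucleophilic end of the ylide. On the alkene, the forecaster argued that a nucleophile should go for C2, so that the developing negative charge would rest on C6 beside the fluorinated group. From this pairing the forecaster expected C3-C2 to be the shorter of the two new contacts at the saddle point and C8-C6 the longer.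

Then the barrier. The forecaster judged the ylide to be a reactive, high-energy species. It thought that the alkene would be helped only by an inductive group, and so it expected a low barrier that would still be a positive one. Because the ring closure should release much energy and the bonds should be only partly made, the forecaster expected an early transition state.

We turn to the optimised saddle point, which has the endo shape, and we begin with geometry. On the side of the cyano group we find C8-C6 at 2.56 Å at the transition state. The forecast of 2.45 Å for C8-C6 was 0.11 Å too short, which counts as a hit. At the methylene end the structure has C3-C2 at 2.32 Å. On that contact, the forecast of 2.20 Å for C3-C2 was 0.12 Å too short, which counts as a hit. For scale we write the ring bonds of the finished pyrrolidine next to them: C8-C6 at 1.58 Å at the product end of the path and C3-C2 at 1.54 Å.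

Next, how high is the saddle point? A convention goes on the board before any energy: unless something else is named, an energy here is an electronic energy at ωB97M-V/def2-TZVP on geometries from B3LYP-D3(BJ)/def2-SVP in the gas phase, and a barrier is counted from the separated molecules. We take the energy apart at the level of the geometry, where the 7.3 kcal/mol of electronic energy to distort partner A, the 5.4 kcal/mol of electronic energy to distort partner B and the electronic interaction energy of -19.7 kcal/mol between them add up to the barrier of -7.0 kcal/mol in electronic energy above the separated molecules at B3LYP-D3(BJ)/def2-SVP in the gas phase. The refined energy on the same geometry comes out as a barrier of -2.2 kcal/mol in electronic energy above the separated molecules at ωB97M-V/def2-TZVP//B3LYP-D3(BJ)/def2-SVP in the gas phase. The blind forecast of 9.0 kcal/mol for the barrier in electronic energy above the separated molecules at ωB97M-V/def2-TZVP//B3LYP-D3(BJ)/def2-SVP in the gas phase was 11.2 kcal/mol too high. The other end of the path is marked by a reaction energy of -64.7 kcal/mol in electronic energy between the separate, relaxed molecules of the two sides at ωB97M-V/def2-TZVP//B3LYP-D3(BJ)/def2-SVP in the gas phase.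

What remains is where on the path the saddle point lies. A word on terms: by bond order is meant the Wiberg bond order in the IAO basis, by charge the IAO charge, at B3LYP-D3(BJ)/def2-SVP. Counted that way, the two forming bonds have made 23% of their change in bond order on average at the transition state. As for the position, the blind forecast that the transition state would be early holds: the saddle point is early.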